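What does this step do, how high is its barrier, and what does its transition state look like: `COc1ccc([C:8]2=[C:1](C#N)[C:5](=[O:3])[C:10](=[O:6])[O:9]2)cc1>>COc1ccc([C:8]([C:1](C#N)=[C:5]=[O:3])=[O:9])cc1.[C-:10]#[O+:6]`?

The forecaster thought that C10-C5 would be the weakest link in the ring. Let us see what that bond is. It joins two adjacent carbonyl carbons in the five-membered ring. C10 carries O6 and is bound to O9 as well as to C5, while C5 carries O3 and is bound to C1. C1 is double-bonded to C8 and bears the cyano group, and C8 bears the methoxyphenyl group. Comparing the two sides of the arrow, O9-C10 and C10-C5 both break, so C10 leaves with O6 as carbon monoxide. On the product side C8 has O9 as a carbonyl oxygen, and C1 and C5 with O3 form the ketene unit. C1-C8 drops to a single bond. C5-C1 rises to a double bond, O9-C8 rises to a double bond, and C10-O6 rises to a triple bond. As drawn, from left to right, this step is a loss of carbon monoxide from a furan-2,3-dione to an alpha-oxoketene.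

Now follow the forecast a little further. The forecaster reasoned that both ends of C10-C5 would be short of electrons, and it argued that C5-O3 could relax toward a ketene once that bond lengthened. O9-C10 was thought to keep part of its ester character until the ring opened, so it would stretch less. The forecaster judged that losing a stable diatomic from an electron-poor ring should be accessible. It reasoned that the methoxyphenyl group on C8 and the cyano group on C1 would lower the barrier relative to an unsubstituted ring. The forecaster concluded that the transition state should be late, because one bond would be largely broken and the product would be high in energy.

Keep those expectations in mind and turn to the two breaking bonds, one at a time. The optimised structures have C10-C5 at 1.55 Å at the reactant end of the path and C10-C5 at 2.21 Å at the transition state. The forecast of 2.05 Å for C10-C5 is 0.16 Å shorter than the calculated value. The second ring bond appears as O9-C10 at 1.40 Å at the reactant end of the path and O9-C10 at 2.19 Å at the transition state. On that distance, the forecast of 1.62 Å for O9-C10 is 0.57 Å shorter than the calculated value.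

How high is the climb to that structure? What follows is electronic energy at PBE0-D3(BJ)/def2-TZVP on geometries from B3LYP-D3(BJ)/def2-SVP in the gas phase wherever nothing else is named, with each barrier counted from the minimum at the reactant end of the path. Keeping the structures of the saddle point and of the minima on both sides as B3LYP-D3(BJ)/def2-SVP gave them, the barrier in electronic energy above the minimum at the reactant end of the path in the gas phase is 34.2 kcal/mol at B3LYP-D3(BJ)/def2-SVP, 33.2 kcal/mol at B3LYP/6-31G(d), 41.1 kcal/mol at PBE0-D3(BJ)/def2-SVP, 30.5 kcal/mol at ωB97M-V/def2-TZVP and 38.1 kcal/mol at PBE0-D3(BJ)/def2-TZVP. The blind forecast of 30.0 kcal/mol for the barrier in electronic energy above the minimum at the reactant end of the path at PBE0-D3(BJ)/def2-TZVP//B3LYP-D3(BJ)/def2-SVP in the gas phase lies 8.1 kcal/mol under the calculated value. The step as a whole carries a 28.7 kcal/mol reaction energy in electronic energy between the minima at the two ends of the path at PBE0-D3(BJ)/def2-TZVP//B3LYP-D3(BJ)/def2-SVP in the gas phase.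

That leaves the look of the saddle point, and here we need two more measures. The charges are IAO charges and the bond orders are of Wiberg's kind, in the IAO basis, at B3LYP-D3(BJ)/def2-SVP. The two breaking bonds show a bond order of 0.17 for O9-C10 at the transition state and a bond order of 0.26 for C10-C5. Around them the structure has a bond order of 1.65 for O9-C8, a bond order of 2.44 for C10-O6 and a bond order of 2.04 for C5-O3. The carbon chain has a bond order of 1.40 for C5-C1 and a bond order of 1.06 for C1-C8.

The charges come next, each atom taken at both points. The departing carbon has 0.47 e on C10 at the reactant end of the path and 0.24 e on C10 at the transition state. The ring oxygen shows -0.31 e on O9 at the reactant end of the path and -0.41 e on O9 at the transition state. The carbon that stays with O3 has 0.30 e on C5 at the reactant end of the path and 0.47 e on C5 at the transition state.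

Finally, consider how the two bond changes run along the path. The path has a single stage, with a synchronicity of 0.92 at the transition state. Along the path C10-C5 lags behind O9-C10. O9-C10 has made 83% of its change in bond order at the transition state, and C10-C5 has made 70% of its change in bond order. The two breaking bonds have made 77% of their change in bond order on average. As to its place on the path, the blind forecast that the transition state would be late holds: this is a late transition state. On the same geometries the more reliable ωB97M-V/def2-TZVP gives this step a reaction energy of +16.4 kcal/mol.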